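`COC(=O)[N-:4]/[N+:9](C)=[N:3]/C.COC(=O)[CH:2]=[CH2:1]>>COC(=O)[N:4]1[N:9](C)[N:3](C)[C@H:2](C(=O)OC)[CH2:1]1`

`COC(=O)[N-:4]/[N+:9](C)=[N:3]/C.C[CH:2]=[CH2:1]>>COC(=O)[N:4]1[N:9](C)[N:3](C)[C@H:2](C)[CH2:1]1`

The two reactions shown share their class: either one, taken from left to right as drawn, is a 1,3-dipolar cycloaddition of an azimine to an alkene.

One group separates the two reactions: the alkene carbon C2 carries a methoxycarbonyl group in the methoxycarbonyl member and a methyl group in the methyl member. On the left-hand side of each reaction stand two separate molecules. One is the azimine, a chain of three nitrogens running N4, N9, N3, with the negative charge on N4, the positive charge on N9, and a double bond between N9 and N3. The other is the alkene, with C2 double-bonded to the methylene end C1.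

On the right-hand side of each reaction stands one molecule, a five-membered ring of three nitrogens and two carbons, and it has no formal charges. Both members make the same changes. The new bond N3-C2 forms, and the new bond N4-C1 forms; these two close the ring. N3-N9 drops to a single bond. C2-C1 drops to a single bond. No pair of atoms bonded on the left-hand side comes apart.

The changed group sits directly on an atom whose bonds change, on both sides of the arrow. On the left-hand side it is attached to the alkene carbon C2. On the right-hand side it is attached to the ring carbon C2, which is bonded to N3 and C1.

Lower means more negative or less positive, and a lower member is named only where the two differ by more than 1.0 kcal/mol; right-hand side less left-hand side, taken between the separate, relaxed molecules of the two sides: that is either member's reaction energy; the four reaction energies are electronic energies, computed at B3LYP-D3(BJ)/def2-SVP; reactants and products keep their gas-phase structures, and the solvent model is applied to these in a single-point calculation.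

In the gas phase the reaction energy of the methoxycarbonyl member is -41.9 kcal/mol and that of the methyl member -47.3 kcal/mol; the two differ by 5.4 kcal/mol, with the methyl member the lower.

For the reaction energy in a conductor-like polarizable continuum model of toluene the calculation returns -38.8 kcal/mol for the methoxycarbonyl member and -43.9 kcal/mol for the methyl member; the two differ by 5.1 kcal/mol, with the methyl member the lower.

The difference, the methyl member's reaction energy less the methoxycarbonyl member's, is what a formal exchange would cost or give: the methyl member's reaction forwards together with the methoxycarbonyl member's backwards.

From the gas phase to the conductor-like model of toluene, +3.1 kcal/mol is the shift of the methoxycarbonyl member's reaction energy and +3.4 kcal/mol that of the methyl member's; the difference was -5.4 kcal/mol and becomes -5.1 kcal/mol: a change of 0.3 kcal/mol.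

The count for this class covers 289 pairs built from 214 reactions: 0.5 kcal/mol is the median size of a difference's change, 3.3 kcal/mol that of a reaction energy's shift; in eight pairs out of ten the change is 0.9 kcal/mol or less; 224 pairs can be ranked in the gas phase, and in the conductor-like model of toluene the ranking is unchanged in 207, reversed in none and lost, as too close, in 17; this pair is part of that count.

On a further pair from this class, no correction is applied: the difference in the gas phase is taken over in the conductor-like model of toluene, and eight times out of ten that misses by 0.9 kcal/mol or less; in 207 of the 224 ranked pairs the lower member stays the same; single reaction energies are shifted at least twice as much, 3.3 kcal/mol against 0.5 kcal/mol in the median; the accuracy of the continuum model is not what these counts test.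

This pair's own difference changes by 0.3 kcal/mol between the two settings, within the rule's 0.9 kcal/mol; the methyl member stays the lower member, in the gas phase and in the conductor-like model of toluene.

How often such an estimate holds was counted on some computed cases of the class; for further cases it may hold less often.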